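A: Start with the drawing: `CO[C:6](=[CH2:2])[O:7][CH2:3][C:9](c1ccncc1)=[CH2:8]>>CO[C:6]([CH2:2][CH2:8][C:9](c1ccncc1)=[CH2:3])=[O:7]`. C6 carries a methoxy group, O7 and the methylene end C2, and C9 carries the 4-pyridyl ring between the methylene ends C3 and C8.

B: And the other member?

A: The bromo member is `[CH2:8]=[C:9](Br)[CH2:3][O:7][C:6](=[CH2:2])OC`: the same chain of atoms, with bromine on C9 in place of the ring. That is the one change.

B: Does the varied group sit on an atom that gains or loses a bond?

A: C2-C8 forms and O7-C3 breaks, and C9 belongs to neither bond. C9 sits next to C8, which gains a bond, and next to C3, which loses one. In the drawing C6-O7 and C3-C9 each rise to a double bond, while C2-C6 and C9-C8 each drop to a single bond. The products are the esters `[CH2:3]=[C:9]([CH2:8][CH2:2][C:6](=[O:7])OC)c1ccncc1` and `[CH2:3]=[C:9](Br)[CH2:8][CH2:2][C:6](=[O:7])OC`. The reacting atoms C2, C6, O7, C3, C9 and C8 form a ring of six atoms at the saddle point, a boat in both members.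

B: What would one expect from the structures alone?

A: The forecaster thought that the pull of bromine on the C9-C8 double bond should suit attack by C2. It reasoned that the 4-pyridyl ring would twist at the saddle point and would give up part of its conjugation with that double bond. The forecaster concluded that the bromo member would have the lower barrier, and it guessed a size for the gap. Energies now: energies are given in electronic energy at ωB97M-V/def2-TZVP//B3LYP-D3(BJ)/def2-SVP in the gas phase and a barrier is counted from the reactant at its lowest located minimum, unless something else is named. The blind forecast that the bromo member would have the lower barrier does not hold: the barrier in electronic energy above the reactant at its lowest located minimum at ωB97M-V/def2-TZVP//B3LYP-D3(BJ)/def2-SVP in the gas phase for the bromo member, 28.4 kcal/mol, is higher than that for the 4-pyridyl member, 25.9 kcal/mol. On the size: the blind forecast of 1.5 kcal/mol for the gap by which the bromo member would lie below the other, both barriers taken in electronic energy above the reactant at its lowest located minimum at ωB97M-V/def2-TZVP//B3LYP-D3(BJ)/def2-SVP in the gas phase, came out 4.0 kcal/mol too large.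

B: Put the two side by side for me.

A: The barrier in electronic energy above the reactant at its lowest located minimum at ωB97M-V/def2-TZVP//B3LYP-D3(BJ)/def2-SVP in the gas phase of the bromo member lies 2.5 kcal/mol above that of the 4-pyridyl member.

B: Now each saddle point. The new bond ends at C8, beside the varied group. What is C2-C8 in each member?

A: C2-C8 at the transition state of the 4-pyridyl member, 2.43 Å, is longer than that bond at the transition state of the bromo member, 2.39 Å.

B: And the bond that breaks at the other end of the ring, at C3?

A: The optimised structures show lengths of 2.43 Å for C2-C8 and 1.80 Å for O7-C3 at the transition state of the 4-pyridyl member, and lengths of 2.39 Å for C2-C8 and 1.78 Å for O7-C3 at the transition state of the bromo member. The bond orders are of Wiberg's kind, in the IAO basis, at B3LYP-D3(BJ)/def2-SVP.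

B: How far has each bond come by then?

A: The two members are about the same in the O7-C3 distance, the share of its change in bond order that C2-C8 has made and the share of its change in bond order that O7-C3 has made, all at the transition state.

B: Where do the saddle points stand on the path?

A: The transition state is early in both members.

B: And where does the step end?

A: For the two esters, the reaction energy in electronic energy between the reactant and the product, each at its lowest located minimum at ωB97M-V/def2-TZVP//B3LYP-D3(BJ)/def2-SVP in the gas phase for the 4-pyridyl member, -37.2 kcal/mol, and that for the bromo member, -37.4 kcal/mol, are about the same.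

B: Last, the barriers from the method behind the geometries?

A: The barrier in electronic energy above the reactant at its lowest located minimum at B3LYP-D3(BJ)/def2-SVP in the gas phase for the bromo member, 23.1 kcal/mol, is higher than that for the 4-pyridyl member, 21.3 kcal/mol.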